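`[Cl:6][C:7][Cl:1].CC(C)(C(F)(F)F)[C:2]#[CH:8]`

Same in both reactions: the partner `[Cl:6][C:7][Cl:1]`, a carbon C7 with two chlorines on it, and a terminal triple bond C2-C8 whose C2 is attached to a quaternary carbon with two methyl groups. Drawn out, the trifluoromethyl reaction is `[Cl:6][C:7][Cl:1].CC(C)(C(F)(F)F)[C:2]#[CH:8]>>CC(C)(C(F)(F)F)[C:2]1=[CH:8][C@@:7]1([Cl:6])[Cl:1]` and the ethyl reaction is `[Cl:6][C:7][Cl:1].CCC(C)(C)[C:2]#[CH:8]>>CCC(C)(C)[C:2]1=[CH:8][C@@:7]1([Cl:6])[Cl:1]`. Each product carries a three-membered ring with a double bond inside it. C7 ends up bonded to both C8 and C2: C7-C8 forms and C7-C2 forms, and C8-C2 goes from triple as drawn to double as drawn. Both chlorines stay on C7.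

The one change is the third group on that quaternary carbon: trifluoromethyl in one member, ethyl in the other. That group stands on a carbon attached to C2, and none of its own atoms gains or loses a bond. What is open? Does a swap at that remove reach the barrier at all? Does it reach C7-C2, the new bond at the substituted end? Does it reach the terminal carbon C8? And does it touch the energy of the whole step?

Barrier next. Unless something else is named, an energy here is an electronic energy at ωB97M-V/def2-TZVP on geometries from B3LYP-D3(BJ)/def2-SVP in the gas phase, and a barrier is counted from the separated molecules. In the calculation, from the trifluoromethyl member to the ethyl member the barrier in electronic energy above the separated molecules at ωB97M-V/def2-TZVP//B3LYP-D3(BJ)/def2-SVP in the gas phase goes down by 1.2 kcal/mol, from 3.1 kcal/mol to 1.9 kcal/mol.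

Now the two transition states, side by side. Bond orders are Wiberg bond orders in the IAO basis and charges are IAO charges, at B3LYP-D3(BJ)/def2-SVP. C7-C2 is the bond to ask about at the substituted end of the triple bond. Then comes C7-C8 at the terminal end, and then the charges on the reacting carbons. How far has each bond come in each member, and how do C7 and C2 look? The two members are about the same in the share of its change in bond order that C7-C8 has made, the share of its change in bond order that C7-C2 has made, the charge on C7 and the charge on C2, all at the transition state. Where do these saddle points sit on the path? The transition state is early in both members. Comparing the two new bonds, C7-C2 and C7-C8 are about equally far along at the transition state of the ethyl member.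

And the terminal carbon? In the computed structures, the charge on C8 at the transition state of the trifluoromethyl member, -0.17 e, is more positive than that at the transition state of the ethyl member, -0.20 e.

Where does the step end? Going by the calculation, the reaction energy in electronic energy between the separate, relaxed molecules of the two sides at ωB97M-V/def2-TZVP//B3LYP-D3(BJ)/def2-SVP in the gas phase for the trifluoromethyl member, -68.4 kcal/mol, and that for the ethyl member, -68.8 kcal/mol, are about the same.

One more look at the barriers: the barrier in electronic energy above the separated molecules at B3LYP-D3(BJ)/def2-SVP in the gas phase for the ethyl member, -3.1 kcal/mol, is lower than that for the trifluoromethyl member, -1.9 kcal/mol.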